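Question: how does `C[C:7]([NH2:9])(O)[CH2:2]C[C:8](=[O:6])O` fragment into `[H]/N=C(/C)O` and `OC1(O)CC1`, in what sequence do the bonds change, and how high is the barrier?

Start with the groups around the reacting atoms. C7 is a saturated carbon that bears a methyl group, a hydroxyl group, the amino nitrogen N9 and the methylene carbon C2. N9 carries the hydrogen H9. One further methylene group links C2 to C8, the carbon of the carboxylic acid group, and O6 is the carbonyl oxygen on C8. The labelled reaction is `C[C:7](O)([NH2:9])[CH2:2]C[C:8](O)=[O:6]>>[H]/[N:9]=[C:7](/C)O.O[C:8]1([OH:6])C[CH2:2]1`. Two bonds break and two bonds form. C7-C2 breaks and N9-H9 breaks. C2-C8 forms and O6-H9 forms. In the drawn structures C7-N9 rises to a double bond and C8-O6 drops to a single bond. The closure joins C2, the unlabelled methylene carbon and C8 into a three-membered ring with two hydroxyl groups on C8. At the transition state the reacting atoms form a ring of six.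

Now to what the structures suggest to someone without numbers. The forecaster reasoned that cleaving an unactivated carbon-carbon single bond in a neutral molecule should be costly. It reasoned that the small ring in the product and the distance H9 has to travel would add to the cost, so it expected a very high barrier. The forecaster thought that the small ring and the imidic acid would be essentially formed at the top, so the transition state should be late. On the sequence, the forecaster argued that O6 would be a poor acceptor for H9 until C2 had begun to bond to C8. It reasoned that N9 would give up H9 readily only once C7 had begun to flatten. The carbon skeleton was therefore expected to change first, with C2-C8 changing before N9-H9. The hydrogen transfer was expected to come as a distinct second phase, giving a single barrier with two recognisable stages.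

Two conventions are needed for the walk along the path: unless something else is named, an energy here is an electronic energy at B3LYP-D3(BJ)/def2-SVP in the gas phase, and a barrier is counted from the minimum at the reactant end of the path; and bond orders are Wiberg bond orders in the IAO basis and charges are IAO charges.

Near the reactant end, look at the two carbon-carbon distances at C2 and at where H9 stands between N9 and O6: 23% into the stretch of the path in which the bonds change, the electronic energy at B3LYP-D3(BJ)/def2-SVP in the gas phase stands at 48.9 kcal/mol above the minimum at the reactant end of the path; C2-C8 is 2.22 Å long (bond order 0.07), O6-H9 is 1.91 Å long (0.04), C7-C2 is 2.10 Å long (0.71), N9-H9 is 1.03 Å long (0.87).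

Where is the top? In the calculation, the transition state comes at 62% of the stretch of the path in which the bonds change. On its position: the blind forecast that the transition state would be late does not hold: judged by how far the bond changes have come, the transition state is central. The climb to it is a barrier in electronic energy above the minimum at the reactant end of the path at B3LYP-D3(BJ)/def2-SVP in the gas phase that comes to 74.5 kcal/mol. A single-point refinement on the same geometry yields a barrier in electronic energy above the minimum at the reactant end of the path at ωB97M-V/def2-TZVP//B3LYP-D3(BJ)/def2-SVP in the gas phase that comes to 80.3 kcal/mol. As to the height, the blind forecast of 60.0 kcal/mol for the barrier in electronic energy above the minimum at the reactant end of the path at B3LYP-D3(BJ)/def2-SVP in the gas phase came out 14.5 kcal/mol too low.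

Next, the sequence. For the skeleton against the hydrogen, along the path C7-C2 changes before N9-H9, and along the path O6-H9 lags behind C7-C2. For the two bonds to H9, along the path N9-H9 and O6-H9 change together. The blind forecast that C2-C8 would change before N9-H9 along the path stays open: the calculation does not settle it. Concerning the form of the path, the forecast that the path would run in two stages does not hold: the path runs in one stage.

Finally, turn to the product end of the path, where the question is where H9 has arrived and how distant C7 is from C2: 98% into the stretch of the path in which the bonds change, the electronic energy at B3LYP-D3(BJ)/def2-SVP in the gas phase stands at 47.7 kcal/mol above the minimum at the reactant end of the path; C2-C8 is 1.51 Å long (bond order 0.93), O6-H9 is 1.00 Å long (0.72), C7-C2 is 2.77 Å long (0.01), N9-H9 is 1.69 Å long (0.15).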